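`C[C@H]1CC[C:3](=[O:7])[C@@]2(C)CC[C@H](C(C)(C)O)[C@H](O)[C@H]12.[IrH+:5]1<-2<-3<-4<-5(<-[NH2:6]CC[N:1]1S(C)(=O)=O)<-[c-]1(C)[c]2([c]3(C)[c]5(C)[c]41C)C`

A: The organic partner is a ketone on a pair of fused six-membered rings, with O7 as the carbonyl oxygen on C3 and a methyl-bearing ring-fusion carbon bonded to C3. The other ring carries a hydroxyl group and, on the neighbouring carbon, a dimethyl carbinol group. Here it meets an iridium complex: `C[C@H]1CC[C:3](=[O:7])[C@@]2(C)CC[C@H](C(C)(C)O)[C@H](O)[C@H]12.[IrH+:5]1<-2<-3<-4<-5(<-[NH2:6]CC[N:1]1S(C)(=O)=O)<-[c-]1(C)[c]2([c]3(C)[c]5(C)[c]41C)C>>C[C@H]1CC[C@@H:3]([OH:7])[C@@]2(C)CC[C@H](C(C)(C)O)[C@H](O)[C@H]12.[Ir+:5]1<-2<-3<-4<-5(<-[c]6(C)[c]2(C)[c-]3(C)[c]4([c]56C)C)[NH:6]CC[N:1]1S(=O)(C)=O`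

At the start and at the end the two drawn molecules make up a single complex. A neural network potential named OrbMol v2 produced the coordinates and energies.

B: What sits on the metal?

A: In the starting complex Ir5 carries pentamethylcyclopentadienyl and a mesylated ethylenediamine. Ir5 also holds H5, and N6 holds H6. The charges drawn on the metal and on its ring cancel, and the complex is neutral.

B: And the step itself?

A: The change drawn is a transfer of two hydrogens, one from iridium and one from nitrogen, to a carbonyl group. In the drawing C3-H5 and O7-H6 form, and Ir5-H5 and N6-H6 break.

B: The forecaster saw the structures, the type of step, the method and a remark on the start, but no number. It took the methylated ring for a strong donor and the sulfonyl-bearing N1 for a weak one, which left H6 fairly acidic and H5 a competent hydride. It pictured an outer-sphere transfer, concerted but asynchronous, with H5 leading to C3 and H6 following to O7 through a contact already forming. It judged the carbonyl, an unactivated dialkyl ketone beside a quaternary carbon, poorly accessible to the methylated ring, which pushed the barrier up, yet it reasoned that the encounter minimum and the polarising N6 proton kept the barrier moderate. It reasoned that new links from C3 to H5 and from O7 to H6 replaced a carbonyl pi bond, the metal hydride and the link from N6 to H6, and it set amido donation to the product metal against the lost hydride and the congestion at the new tetrahedral carbon, which pointed to a step almost thermoneutral and a little uphill. From the shielded ketone and modest driving force the forecaster then expected a roughly central to slightly late hydride at the saddle point, with the link from the metal to H5 only modestly stretched.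

A: OrbMol v2 aims to copy ωB97M-V/def2-TZVPD, and a small network taught at this level on like steps corrected the electronic energies.

B: And the energies?

A: Barriers are counted from the first minimum, in gas-phase electronic energy. The path crosses a saddle point 17.0 kcal/mol above the start. The barrier counts from one arrangement and conformer of the partners, and a lower one may exist. The guess for the barrier, 13.0 kcal/mol, ended up 4.0 kcal/mol too low. The step ends 1.2 kcal/mol above its start, leaving an activation barrier of 15.8 kcal/mol for the way back. For the end minus the start the forecast came to 2.0 kcal/mol, 0.8 kcal/mol too high. Zero-point energy is left out of the electronic energies.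

B: What do the hydrogens do at the saddle point?

A: The hydride still bridges metal and carbon at the saddle point, nearer to carbon, while the proton is on the move. Ir5-H5 is 1.59 Å in the first minimum and 1.85 Å at the saddle point. The forecast of 1.72 Å for Ir5-H5 in the transition structure proved 0.13 Å too short. C3-H5 moves from 1.26 Å at the transition state to 1.10 Å in the second minimum. On C3-H5 at the saddle the forecaster named 1.60 Å, which is 0.34 Å too long. In the first minimum N6-H6 is 1.02 Å, at the saddle point 1.20 Å. No length is given for O7-H6 at the saddle point, where the method is less certain. O7-H6 is 0.97 Å in the second minimum.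

B: How straight is the path of each hydrogen?

A: The angle Ir5-H5-C3 measures 147° in the transition structure, and the angle N6-H6-O7 measures 164° at the transition state.

B: And the heavy atoms?

A: O7-C3 moves from 1.22 Å in the first minimum to 1.33 Å at the transition state and to 1.43 Å in the second minimum. Ir5-N6 is 2.16 Å in the first minimum, 2.10 Å at the saddle point and 1.94 Å in the second minimum. Ir5-N1 is 2.14 Å in the first minimum, 2.10 Å in the transition state and 2.04 Å in the second minimum.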